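How high is the barrier to turning the ring-to-ring bond in each of these compounds, and how do the barriers rank? In each the step is the passage of two joined aromatic rings through one plane. I have set the drawings out below, with number labels on the atoms that matter, and we can read each one before touching any energy. OrbMol v2 (a neural network potential) supplied both energies and geometries.

Start with `[cH:4]1[c:5]([c:3](ncc1)[NH2:1])-[c:8]1[cH:6]c(Cl)cc[c:7]1Oc1cc(c(cc1Cl)S(=O)(=O)Nc1ncns1)F`, molecule A. Its moving part, C5-C8, joins a pyridine ring to a benzene ring that carries a chlorine on the carbon next to C6. The pyridine nitrogen is bonded to C3, on the side away from the moving bond. Out past the ether link sits another benzene ring with a chlorine and a fluorine on it, and that ring ends in a sulfonamide whose nitrogen holds a thiadiazole. Of the four atoms beside the axis of molecule A, C3 bears an amino group, C4 bears a hydrogen, C7 bears an ether oxygen and C6 bears a hydrogen. At the transition state C3 of molecule A faces C6 and C4 faces C7. The angle between the two ring planes of molecule A reads 3° in the transition structure, against about 70° before the turn and about 65° after the turn. On the edge where C3 of molecule A faces C6, the closest contact at the saddle point is H1···H6 at 1.92 Å.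

Next comes `c1nccn1[C@H:12](c1c(Cl)cc(Cl)cc1)[c:17]1c[nH][cH:9][c:15]1-[c:14]1[cH:16]cc(Cl)c[c:10]1-[n:11]1cccc1`, molecule B. Here C15-C14 joins a pyrrole ring, whose ring nitrogen still holds a hydrogen, to a benzene ring carrying a chlorine. The carbon on C17 holds an imidazole, attached through nitrogen, and a benzene ring with a pair of chlorines. The ring on C10 is another pyrrole, attached through its nitrogen, N11. Of the four atoms beside the axis of molecule B, C10 bears an aryl ring, C16 bears a hydrogen, C17 bears a branched alkyl carbon and C9 bears a hydrogen. Going through the plane brings C17 of molecule B past C16 and C9 past C10. The twist about C15-C14 of molecule B goes from about 40° before the turn to 3° in the transition state and to about 50° after the turn. On the edge where C17 of molecule B faces C16, the closest contact at the transition state is H12···H16 at 1.98 Å. The group joined through C10-N11 of molecule B turns as well.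

Last is `[c:25]1([cH:23]c(C(F)(F)F)n[n:20]1-[c:24]1ccc(S(N)(=O)=O)cc1)-[c:18]1[cH:22]cc(c[c:21]1[O:19]C(C)=O)F`, molecule C. C18-C25 joins a benzene ring carrying a fluorine to a pyrazole ring, and that pyrazole holds a trifluoromethyl group on the carbon next to C23. O19 carries an acetyl group, and the benzene ring on N20, attached through C24, holds a sulfonamide at its para position. Next to the axis of molecule C, C22 bears a hydrogen, C21 bears an ester oxygen, C23 bears a hydrogen and N20 bears an aryl ring. In the flat form of molecule C C21 lines up with C23, and C22 with N20. At the transition state the twist of one ring against the other of molecule C comes to 1°; it is about 50° before the turn and about 75° after the turn. Where C21 of molecule C passes C23, the nearest approach is O19···H23 at 2.24 Å. The group joined through O19-C21 of molecule C turns as well, and a turn about N20-C24 of molecule C comes with the motion. Each molecule has one computed saddle point here, and more may exist.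

With the shapes in hand, we can turn to the heights. Counting starts at the starting form, in gas-phase electronic energy. The calculation finds a climb of 4.3 kcal/mol to the saddle point for molecule B. It also gives a saddle point 10.1 kcal/mol above the start for molecule C and a climb of 16.2 kcal/mol to the saddle point for molecule A. Each barrier comes from one starting conformer only. The end forms sit on the same scale. Counted from the start, the final form of molecule A is 2.0 kcal/mol higher. Ranked by rising barrier: molecule B, molecule C, molecule A. Counted from the start, the final form of molecule B is 1.5 kcal/mol higher. These molecules differ in more than the groups beside the axis. The second minimum of molecule C sits 2.2 kcal/mol above the first. The potential was trained to match ωB97M-V/def2-TZVPD.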